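Let us begin with what the forecaster had on the board and what it lacked. It saw the structures, the bonds that change, the level and the medium, and it saw no number from the calculation. The step we are all looking at is `CC[C:4]#[N+:9][N-:8]C.FC(F)(F)OC[C:3]#[CH:6]>>CC[c:4]1[n:9][n:8](C)[cH:6][c:3]1COC(F)(F)F`. The step drawn here, read from left to right, is a 1,3-dipolar cycloaddition of a nitrile imine to an alkyne. Partner A is `CC[C:4]#[N+:9][N-:8]C`, which bears C4, N8 and N9, and partner B is `[CH:6]#[C:3]COC(F)(F)F`, which bears C3 and C6.

We read the drawing slowly. In partner A, C4 carries the ethyl group and is bonded to N9, and N9 is bonded to N8, which carries the methyl group. N9 bears a formal positive charge and N8 a formal negative one. Partner B is a terminal alkyne: C6 bears the hydrogen, and C3 bears the methylene arm with the trifluoromethoxy group. The two bonds that form are C4-C3 and N8-C6, and in the drawn product a five-membered ring holds C4, N9, N8, C6 and C3.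

The forecaster reasoned that C4 would be the more electrophilic end of the dipole. It thought the orbital coefficients should pair C4 with C3 in this orientation. It expected N8-C6 to trail, with the C4-C3 distance clearly shorter than the N8-C6 distance at the transition state. The forecaster reasoned that two pi bonds would be traded for two sigma bonds and that a pyrazole ring would be born. It expected a strongly exothermic step and therefore an early transition state, with both forming bonds still long. The forecaster judged that a nitrile imine should be a reactive dipole. It expected the ethyl group on C4 and the ether arm on C3 to meet in this orientation and to raise the barrier somewhat.

Now we turn to the calculation, and we go to the saddle point. The calculation locates it with a single imaginary frequency of 300i cm-1, and the path runs in one stage.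

We take the new carbon-carbon bond and look at both of its stages on the path: its final value is C4-C3 measuring 1.43 Å at the product end of the path, and the optimised saddle structure has C4-C3 measuring 2.43 Å at the transition state. The forecast of 2.22 Å for C4-C3 came out 0.21 Å too short. The new nitrogen-carbon bond comes next, with a final value of N8-C6 measuring 1.35 Å at the product end of the path, and the same structure holds N8-C6 measuring 2.34 Å at the transition state. The forecast of 2.42 Å for N8-C6 came out 0.08 Å too long, which counts as a hit. The guess that C4-C3 would be clearly the shorter of the two contacts at the transition state does not hold: it is the longer one.

We can also watch how the two contacts move. C4-C3 makes up 54% of the stretching of the two forming bonds in the imaginary mode, and N8-C6 makes up 46% of the stretching of the two forming bonds in the imaginary mode. Along the path C4-C3 and N8-C6 change together.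

For the electrons we need a second yardstick, and bond orders are Wiberg bond orders in the IAO basis, at B3LYP-D3(BJ)/def2-SVP. The structure carries a C4-C3 bond order of 0.19 at the transition state and an N8-C6 bond order of 0.21. Inside the partners we read an N9-N8 bond order of 1.46, a C4-N9 bond order of 2.10 and a C3-C6 bond order of 2.64. How far have the new bonds come? C4-C3 stands at 14% of its change in bond order, and N8-C6 stands at 16% of its change in bond order. The two forming bonds have made 15% of their change in bond order on average. The blind forecast that the transition state would be early holds: the saddle point is early.

Now we come to the energies. Here the level is ωB97M-V/def2-TZVP//B3LYP-D3(BJ)/def2-SVP in the gas phase, energies are told in electronic energy and a barrier is measured from the complex of the two partners, save where something else is named. Bending the partners into their saddle shapes has a price, and the electronic distortion energy of partner B at B3LYP-D3(BJ)/def2-SVP in the gas phase, 5.1 kcal/mol, is smaller than that of partner A, 9.1 kcal/mol. Opposite that price stands an electronic interaction energy of -12.4 kcal/mol between the two distorted partners at the transition state at B3LYP-D3(BJ)/def2-SVP in the gas phase. On the orbital side of the board, the gap from the HOMO of partner B to the LUMO of partner A at B3LYP-D3(BJ)/def2-SVP, 7.7 eV, is larger than the gap from the HOMO of partner A to the LUMO of partner B at B3LYP-D3(BJ)/def2-SVP, 5.7 eV. For the whole step we write down a reaction energy of -112.3 kcal/mol in electronic energy between the minima at the two ends of the path at ωB97M-V/def2-TZVP//B3LYP-D3(BJ)/def2-SVP in the gas phase.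

And the climb itself, how high is it? Level after level on the same structures (the saddle point and the minima on both sides, from B3LYP-D3(BJ)/def2-SVP), the barrier in electronic energy above the complex of the two partners in the gas phase reads 7.1 kcal/mol at B3LYP-D3(BJ)/def2-SVP, 6.4 kcal/mol at B3LYP-D3(BJ)/6-31G(d), 9.0 kcal/mol at M06-2X/6-31G(d), 9.7 kcal/mol at ωB97X-D/6-311+G(d,p) and 9.2 kcal/mol at ωB97M-V/def2-TZVP. The blind forecast of 15.0 kcal/mol for the barrier in electronic energy above the complex of the two partners at ωB97M-V/def2-TZVP//B3LYP-D3(BJ)/def2-SVP in the gas phase came out 5.8 kcal/mol too high.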